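Exam question: what does the reaction `C[NH:9][CH2:2]C.CC(C)(O)[CH:3]=[O:4]>>CC(C)(O)[CH:3]([O:4][CH2:2]C)[NH:9]C` do, bond by bond, along its path, and how high is its barrier?

Two bonds have to form, C3-N9 and O4-C2, and one has to break, C2-N9, while C3-O4 drops to a single bond. The drawn structures show what this amounts to. In the one partner, N9 carries a hydrogen, a methyl group and an ethyl group, whose methylene end is C2. In the other, C3 is the aldehyde carbon, doubly bonded to O4 and joined to a carbon that bears two methyl groups and a hydroxyl group. Seen from C2, one neighbour is exchanged for another: N9 goes and O4 comes. Seen from C3, N9 is a new neighbour and O4 stays, now by a single bond. The hydroxyl group, the two methyl groups beside it and the hydrogen on N9 stand unchanged in the product. The reacting atoms C3, O4, C2 and N9 make up a ring of four atoms at the transition state.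

Three questions are open. Where on the path does the transition state lie? Do the bonds change together or one after the other? How high is the barrier?

Two conventions apply to everything below. Charges are IAO charges and bond orders are Wiberg bond orders in the IAO basis. Barriers are counted from the complex of the two partners; unless something else is named they are given in electronic energy, in the gas phase, at B3LYP-D3(BJ)/def2-SVP.

Along the path, N9 is an atom to watch: it takes part in a bond that forms and in the bond that breaks, and C2 does the same. Here are the two atoms near the start of the stretch. At 1% of the stretch of the path in which the bonds change the electronic energy at B3LYP-D3(BJ)/def2-SVP in the gas phase is 5.9 kcal/mol above the complex of the two partners, with C3-N9 at 2.27 Å (bond order 0.20), O4-C2 at 2.95 Å (0.00), C2-N9 at 1.47 Å (0.99).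

Next comes the top of the climb. Where is the transition state? The transition state lies at 73% of the stretch of the path in which the bonds change, and judged by how far the bond changes have come, the transition state is late. How high does it stand? The calculation gives a barrier in electronic energy above the complex of the two partners at B3LYP-D3(BJ)/def2-SVP in the gas phase that comes to 61.4 kcal/mol. Beside it stands a barrier in electronic energy above the complex of the two partners at ωB97M-V/def2-TZVP//B3LYP-D3(BJ)/def2-SVP in the gas phase that comes to 63.7 kcal/mol.

Now the order of the bonds. Along the path C3-N9 changes before O4-C2, and along the path C2-N9 lags behind C3-N9. Each bond has its own mark on that stretch: C3-N9 reaches half of its change at 34% of the stretch of the path in which the bonds change; C2-N9 reaches half of its change at 69% of that stretch; O4-C2 reaches half of its change at 78% of that stretch. At the saddle point itself, the ranking of the bonds reads off directly. C3-N9 is further along than O4-C2 at the transition state, and at the transition state, O4-C2 is less advanced than C2-N9. As for the profile, the path has a single stage.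

What remains to look at is the pair O4 and C2, the atoms of the other new bond, beside the pair that has parted. At 98% of the stretch of the path in which the bonds change the electronic energy at B3LYP-D3(BJ)/def2-SVP in the gas phase is 25.3 kcal/mol above the complex of the two partners, with C3-N9 at 1.44 Å (bond order 1.01), O4-C2 at 1.71 Å (0.83), C2-N9 at 2.48 Å (0.04). The point at 98% of that stretch is not the path's end: its energy stands 30.7 kcal/mol above the minimum at the product end of the path. The step as a whole shows a reaction energy in electronic energy between the minima at the two ends of the path at B3LYP-D3(BJ)/def2-SVP in the gas phase that comes to -5.4 kcal/mol.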